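The bonds to be made in `Fc1ccc([C:2]#[N+:9][S-:7])cc1.CC(C)(C)[C:1]#[CH:5]>>CC(C)(C)[c:1]1[c:2](-c2ccc(F)cc2)[n:9][s:7][cH:5]1` are C2-C1 and S7-C5, and the bonds that give up order are C2-N9 and C1-C5, each drawn triple in its reactant. No bond is drawn as breaking outright. Two partners stand on the left. `Fc1ccc([C:2]#[N+:9][S-:7])cc1` is a nitrile sulfide: C2 carries the fluorophenyl group and is triply bonded to N9, and N9, with a formal positive charge, is joined to S7, which has a formal negative charge. The fluorine sits on the aryl ring, para to the carbon that carries C2, and no bond of that ring is among those that change. `[CH:5]#[C:1]C(C)(C)C` is a terminal alkyne: C1 carries the tert-butyl group, C5 carries the hydrogen, and the two are joined by the triple bond C1-C5. The chain C2, N9, S7 has two ends, C2 and S7, and the alkyne offers two carbons, so two pairings can be drawn. The reaction as written takes the one that joins C2 to C1 and S7 to C5, which puts the carbon with the tert-butyl group beside the carbon with the fluorophenyl group, and the carbon with the hydrogen beside sulfur. `CC(C)(C)[c:1]1[cH:5][s:7][n:9][c:2]1-c1ccc(F)cc1` is an isothiazole, a five-membered ring of three carbons, one nitrogen and one sulfur, and it carries no formal charges. Going round it from sulfur one meets S7, C5 with its hydrogen, C1 with the tert-butyl group, C2 with the fluorophenyl group, N9, and S7 again. Of the five ring bonds, two are new, two come from triple bonds, and the fifth, between nitrogen and sulfur, is already present in the nitrile sulfide. All of this happens in the same step, across one saddle point. How high does that saddle point stand?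

Energies are electronic, at B3LYP-D3(BJ)/def2-SVP; the barrier is counted from the complex of the two partners; each number in a solvent rests on single points at the gas-phase geometries and is set against the gas phase; 0.5 kcal/mol or less counts as about the same. The calculation gives the step a barrier of 20.2 kcal/mol in the gas phase. In acetonitrile the conductor-like model raises the barrier by 1.4 kcal/mol and SMD raises it by 1.7 kcal/mol. In toluene the conductor-like model raises the barrier by 0.7 kcal/mol and SMD raises it by 1.1 kcal/mol. In the conductor-like model the barrier comes out 0.7 kcal/mol higher in acetonitrile than in toluene. By charge is meant the IAO charge. The labelled atoms are C1 and C5 of the alkyne and C2, N9 and S7 of the nitrile sulfide; at them C2-C1 and S7-C5 form, while C2-N9 and C1-C5 go from triple bonds to bonds of the ring. At the transition state the labelled atoms bear about as much charge, signs aside, as at the reactant end of the path. Of every 100 steps computed alike whose labelled atoms bear about as much charge, signs aside, at the transition state, acetonitrile in the conductor-like model lowers the barrier in 46, leaves it about the same in 36 and raises it in 18: this step is one of the 18 with the higher barrier; in SMD acetonitrile raises this step's barrier.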